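`CC(C)(C)[S@@:5](=O)[O:8][CH2:1][C:6](C(=O)C(F)(F)F)=[CH2:7]`

How far has the new C7-S5 bond come by the time C1-O8 gives way, and what does that cost?

The step as drawn: `CC(C)(C)[S@@:5](=O)[O:8][CH2:1][C:6](C(=O)C(F)(F)F)=[CH2:7]>>CC(C)(C)[S:5](=O)([CH2:7][C:6](C(=O)C(F)(F)F)=[CH2:1])=[O:8]`

The step drawn here, read from left to right, is a [2,3] rearrangement of an allyl sulfinate to an allyl sulfone.

Reading the left side: S5 carries a tert-butyl group, a doubly bonded oxygen and O8. O8 leads to the methylene carbon C1, and C1 sits on C6. C6 holds a carbonyl group bearing a trifluoromethyl group, and it is double-bonded to the methylene end C7. On the right, S5 is bonded to C7 and to two oxygens, and the double bond now lies between C6 and C1.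

What has to happen: C7-S5 forms and C1-O8 breaks. C7-C6 drops to a single bond, C6-C1 rises to a double bond, and O8-S5 gains double-bond character. The reacting atoms S5, O8, C1, C6 and C7 form a ring of five atoms at the transition state.

Open questions: which of the two bonds has come further at the saddle point, where does that point lie between the two ends, and what happens to the charge on S5 and O8?

Convention for these notes: charges are IAO charges and bond orders are Wiberg bond orders in the IAO basis.

The saddle point has 2.05 Å for C7-S5 and 1.69 Å for C1-O8 at the transition state. For reference, the path starts from a C1-O8 distance of 1.43 Å at the reactant end of the path and ends with a C7-S5 distance of 1.84 Å at the product end of the path.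

C7-S5 has made 75% of its change in bond order at the transition state, while C1-O8 has made 34% of its change in bond order. Along the path C1-O8 lags behind C7-S5. The two forming and breaking bonds have made 55% of their change in bond order on average at the transition state, with a synchronicity of 0.62 at the transition state.

Where does this put the saddle point? The transition state is central, and the path runs in one stage.

Now the charges. S5 has a charge of 1.18 e on S5 at the reactant end of the path and a charge of 1.58 e on S5 at the transition state. O8 has a charge of -0.56 e on O8 at the reactant end of the path and a charge of -0.66 e on O8 at the transition state.

How high is the climb? Unless the sentence names something else, read every energy as free energy (low modes after Grimme, 1 atm) at B3LYP-D3(BJ)/def2-SVP in the gas phase and every barrier as measured from the reactant at its lowest located minimum. The calculation gives a 27.6 kcal/mol barrier in free energy (low modes after Grimme, 1 atm) above the reactant at its lowest located minimum at B3LYP-D3(BJ)/def2-SVP in the gas phase.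

Where does the step end? The computed step ends with a reaction energy that comes to 2.4 kcal/mol in free energy (low modes after Grimme, 1 atm) between the reactant and the product, each at its lowest located minimum at B3LYP-D3(BJ)/def2-SVP in the gas phase. Oxidised sulfur needs a larger basis than def2-SVP. On the same geometries the more reliable ωB97M-V/def2-TZVP puts this step's barrier 4.3 kcal/mol lower than B3LYP-D3(BJ)/def2-SVP does. ωB97M-V/def2-TZVP also gives this step a reaction energy of -10.5 kcal/mol in free energy. In free energy the step is therefore downhill, not uphill.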